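Take the step as drawn, `Clc1ccc([CH:7]=[N+:2]=[N-:1])cc1.C[C:3]#[C:9]CC#N>>C[C:3]1=[C:9](CC#N)[C@H:7](c2ccc(Cl)cc2)[N:2]=[N:1]1`, and look at what sits on the reacting atoms. C7, the carbon of the diazo group, carries one hydrogen and a benzene ring with a chlorine at the para position. Next to C7 stands N2, and then the terminal N1. What about the alkyne? C3 carries a methyl group, and C9 carries a methylene that ends in the cyano group.

Which bonds must form? You need C7-C9 and N1-C3, two new bonds, and they close a ring of five atoms in the product. C7-N2 drops to a single bond, and the triple bond C9-C3 is drawn as a double bond in the product.

As drawn, from left to right, this step is a 1,3-dipolar cycloaddition of a diazo compound to an alkyne.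

At the saddle point, the reacting atoms form a ring of five atoms. That saddle point and the minima on both sides were optimised at B3LYP-D3(BJ)/def2-SVP, and every other level you meet today is a single point on those geometries. So what is open? How high is the barrier where the structures were optimised? What does each of the other levels give for this saddle point? And how far does each number stand from the first one?

Energies are given in electronic energy at B3LYP-D3(BJ)/def2-SVP in the gas phase and a barrier is counted from the separated molecules, unless something else is named. Begin where the structures were optimised: the calculation finds a barrier of 10.6 kcal/mol at B3LYP-D3(BJ)/def2-SVP in the gas phase, in electronic energy, above the separated molecules. What does the other level of that family give? It gives a barrier of 18.8 kcal/mol at B3LYP/6-31G(d)//B3LYP-D3(BJ)/def2-SVP in the gas phase, in electronic energy, above the separated molecules.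

Now take a second family, with one basis set and then another. The first of this pair comes to a barrier of 10.4 kcal/mol at PBE0-D3(BJ)/def2-SVP//B3LYP-D3(BJ)/def2-SVP in the gas phase, in electronic energy, above the separated molecules. Its partner brings a barrier of 12.5 kcal/mol at PBE0-D3(BJ)/def2-TZVP//B3LYP-D3(BJ)/def2-SVP in the gas phase, in electronic energy, above the separated molecules. Two levels remain. One of them yields a barrier of 13.8 kcal/mol at M06-2X/6-311+G(d,p)//B3LYP-D3(BJ)/def2-SVP in the gas phase, in electronic energy, above the separated molecules. The other yields a barrier of 17.2 kcal/mol at ωB97X-D/def2-TZVP//B3LYP-D3(BJ)/def2-SVP in the gas phase, in electronic energy, above the separated molecules.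

Now the reaction energies, with the levels in the same order. The opening pair is a reaction energy of -50.7 kcal/mol at B3LYP-D3(BJ)/def2-SVP in the gas phase, in electronic energy, between the separate, relaxed molecules of the two sides and a reaction energy of -45.2 kcal/mol at B3LYP/6-31G(d)//B3LYP-D3(BJ)/def2-SVP in the gas phase, in electronic energy, between the separate, relaxed molecules of the two sides. The next pair comes out as a reaction energy of -58.9 kcal/mol at PBE0-D3(BJ)/def2-SVP//B3LYP-D3(BJ)/def2-SVP in the gas phase, in electronic energy, between the separate, relaxed molecules of the two sides and a reaction energy of -55.8 kcal/mol at PBE0-D3(BJ)/def2-TZVP//B3LYP-D3(BJ)/def2-SVP in the gas phase, in electronic energy, between the separate, relaxed molecules of the two sides. The remaining pair is a reaction energy of -52.0 kcal/mol at M06-2X/6-311+G(d,p)//B3LYP-D3(BJ)/def2-SVP in the gas phase, in electronic energy, between the separate, relaxed molecules of the two sides and a reaction energy of -52.7 kcal/mol at ωB97X-D/def2-TZVP//B3LYP-D3(BJ)/def2-SVP in the gas phase, in electronic energy, between the separate, relaxed molecules of the two sides.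

Now set each barrier against the one from the optimisation. What are the shifts? Within the opening family, from B3LYP-D3(BJ)/def2-SVP to B3LYP/6-31G(d)//B3LYP-D3(BJ)/def2-SVP the barrier, counted from the separated molecules, rises by 8.2 kcal/mol; both barriers are in electronic energy in the gas phase. In the second family, from B3LYP-D3(BJ)/def2-SVP to PBE0-D3(BJ)/def2-SVP//B3LYP-D3(BJ)/def2-SVP the barrier, counted from the separated molecules, moves by 0.2 kcal/mol: the two values count as about the same; both barriers are in electronic energy in the gas phase. For its partner, from B3LYP-D3(BJ)/def2-SVP to PBE0-D3(BJ)/def2-TZVP//B3LYP-D3(BJ)/def2-SVP the barrier, counted from the separated molecules, rises by 1.9 kcal/mol; both barriers are in electronic energy in the gas phase. Of the two remaining levels, take the one you met first: from B3LYP-D3(BJ)/def2-SVP to M06-2X/6-311+G(d,p)//B3LYP-D3(BJ)/def2-SVP the barrier, counted from the separated molecules, rises by 3.2 kcal/mol; both barriers are in electronic energy in the gas phase. And for the other, from B3LYP-D3(BJ)/def2-SVP to ωB97X-D/def2-TZVP//B3LYP-D3(BJ)/def2-SVP the barrier, counted from the separated molecules, rises by 6.6 kcal/mol; both barriers are in electronic energy in the gas phase.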